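`C[C:7]1([CH:4]=O)C[CH:5]1[C:2]#N`

A methyl group and a formyl group sit on ring carbon C7 of a cyclopropane, and a cyano group sits on the neighbouring ring carbon C5, in the reaction `C[C:7]1([CH:4]=O)C[CH:5]1[C:2]#N>>C[C:7]1=[CH:5]C1.N#[C:2][CH:4]=O`. Steps of two public data sets, computed anew, with the same pattern of forming, breaking and order-changing bonds between the same elements make up its class. The reactant `C[C:7]1([CH:4]=O)C[CH:5]1[C:2]#N` has C7 as a quaternary carbon, whose four bonds run to the methyl carbon, the formyl carbon C4, the ring carbon C5 and an unlabelled ring methylene carbon. C5 bears one hydrogen and the cyano carbon C2, and its other two bonds lie in the ring. C4 bears one hydrogen and a double bond to oxygen, and C2 bears a triple bond to nitrogen. C4 and C2 stand on adjacent ring atoms and share no bond in the reactant; the path between them runs through C7 and C5. No atom carries a formal charge in any of the drawn structures.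

One molecule gives two, and four bonds between the labelled atoms change in this one step. C7-C4 breaks, which detaches the formyl carbon from the ring. C5-C2 breaks, which detaches the cyano carbon from the ring. C4-C2 forms, a new bond between the two detached carbons. C7-C5 rises to a double bond. At the saddle point the reacting atoms C7, C4, C2 and C5 form a ring of four atoms. The ring of three carbons persists in `C[C:7]1=[CH:5]C1`, a cyclopropene, in which C7 bears the methyl group and C5 bears one hydrogen. The second product, `N#[C:2][CH:4]=O`, is formyl cyanide, in which C4 bears hydrogen, oxygen and the cyano carbon C2.

Geometries from B3LYP-D3(BJ)/def2-SVP; on them electronic energies in the gas phase, barriers from the minimum at the reactant end of the path. Between B3LYP/def2-SVP and B3LYP-D3(BJ)/def2-SVP this step's barrier moves by -0.1 kcal/mol: from 96.3 kcal/mol to 96.2 kcal/mol. In its class, 413 steps computed alike, the same change comes to -0.5 kcal/mol in the median and to between -1.3 kcal/mol and +0.1 kcal/mol in eight of ten: this step lies inside that span. A small median move, -0.5 kcal/mol: what counts on a next step of this class computed alike is the allowance, 0.8 kcal/mol around the barrier at B3LYP/def2-SVP with the median added: it held in eight of ten or more of these steps. On this step itself 96.3 kcal/mol with the median added gives 95.8 kcal/mol, 0.4 kcal/mol from the 96.2 kcal/mol at B3LYP-D3(BJ)/def2-SVP: within that allowance; with nothing added the two barriers lie 0.1 kcal/mol apart; this step is itself among the 413 steps counted.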